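`C/[N:3]=[C:1](CC#N)/[CH:6]=[CH:2]\[O:7][SiH:5](C)C`

Reading the drawing: N3 carries a methyl group and is doubly bonded to C1. C1 also bears a cyanomethyl group and connects to C6, and C6 is doubly bonded to C2. C2 holds O7, and O7 holds the silyl group, which is Si5 with two methyl groups and one hydrogen.

The step as drawn: `C/[N:3]=[C:1](CC#N)/[CH:6]=[CH:2]\[O:7][SiH:5](C)C>>C[N:3](/[C:1](CC#N)=[CH:6]\[CH:2]=[O:7])[SiH:5](C)C`.

The step drawn here, read from left to right, is a 1,5-shift of a silyl group from oxygen to nitrogen.

Bookkeeping from the structures: N3-Si5 forms and O7-Si5 breaks. C1-C6 rises to a double bond and C2-O7 rises to a double bond. N3-C1 drops to a single bond and C6-C2 drops to a single bond.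

From the structures one would expect silicon to bridge N3 and O7 at the saddle point. The forecaster reasoned that such a pentacoordinate silicon was accessible. The forecaster judged the cyclic path favourable because the double-bond configurations would hold N3 and O7 on the same side of the chain. Silicon would still have to detach partly from oxygen before nitrogen engaged, and that cost was expected to keep the barrier from being small.

On the reaction energy the forecaster argued that silicon bound oxygen more strongly than nitrogen, so moving it should cost energy. The conjugated product with its new carbonyl should pay part of that back. The step was expected to end uphill.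

Now for the calculation. Convention for these notes: energies are given in electronic energy at ωB97M-V/def2-TZVP//B3LYP-D3(BJ)/def2-SVP in the gas phase, unless something else is named, and a barrier is counted from the reactant at its lowest located minimum. How high is the saddle point? The calculation places it at a barrier of 6.9 kcal/mol in electronic energy above the reactant at its lowest located minimum at ωB97M-V/def2-TZVP//B3LYP-D3(BJ)/def2-SVP in the gas phase.

The blind forecast of 23.0 kcal/mol for the barrier in electronic energy above the reactant at its lowest located minimum at ωB97M-V/def2-TZVP//B3LYP-D3(BJ)/def2-SVP in the gas phase came out 16.1 kcal/mol too high.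

The same saddle point also stands at a barrier of 4.3 kcal/mol in electronic energy above the minimum at the reactant end of the path at ωB97M-V/def2-TZVP//B3LYP-D3(BJ)/def2-SVP in the gas phase.

Next, the same geometries under other methods. On the geometries optimised at B3LYP-D3(BJ)/def2-SVP, the saddle point's and those of the minima on both sides, the barrier in electronic energy above the reactant at its lowest located minimum in the gas phase comes to 5.9 kcal/mol at B3LYP-D3(BJ)/def2-SVP, 6.9 kcal/mol at B3LYP-D3(BJ)/6-31G(d), 8.2 kcal/mol at M06-2X/6-311+G(d,p) and 6.9 kcal/mol at ωB97M-V/def2-TZVP. Taking the geometry's own level as the reference, going from B3LYP-D3(BJ)/def2-SVP to M06-2X/6-311+G(d,p)//B3LYP-D3(BJ)/def2-SVP, in electronic energy in the gas phase, raises the barrier, counted from the reactant at its lowest located minimum, by 2.4 kcal/mol.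

Continuum solvent comes last, with two entries to note. Going from the gas phase to the SMD (solvation model based on density) continuum model of acetonitrile at B3LYP-D3(BJ)/def2-SVP, in electronic energy, lowers the barrier, counted from the reactant at its lowest located minimum, by 1.5 kcal/mol. The other entry: going from the gas phase to a conductor-like polarizable continuum model of toluene at B3LYP-D3(BJ)/def2-SVP, in electronic energy, moves the barrier, counted from the reactant at its lowest located minimum, by 0.5 kcal/mol, which counts as about the same.

Where does the step lead? The path shows a 1.3 kcal/mol reaction energy in electronic energy between the minima at the two ends of the path at ωB97M-V/def2-TZVP//B3LYP-D3(BJ)/def2-SVP in the gas phase. It also shows a 0.3 kcal/mol reaction energy in electronic energy between the minima at the two ends of the path at B3LYP-D3(BJ)/def2-SVP in the gas phase. The two sides show a 3.9 kcal/mol reaction energy in electronic energy between the separate, relaxed molecules of the two sides at ωB97M-V/def2-TZVP//B3LYP-D3(BJ)/def2-SVP in the gas phase.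

The blind forecast of 6.0 kcal/mol for the reaction energy in electronic energy between the separate, relaxed molecules of the two sides at ωB97M-V/def2-TZVP//B3LYP-D3(BJ)/def2-SVP in the gas phase came out 2.1 kcal/mol too high.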